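Both reactants, `C[C@H:3]1[CH:6]=[C:2](C=O)[CH2:7][C:5]1=[O:1]` and `C[C@H:3]1[CH:6]=[C:2](c2ccncc2)[CH2:7][C:5]1=[O:1]`, are five-membered rings carrying one ketone group and one ring double bond. In both, C5 holds the carbonyl oxygen O1 and is bonded to C3 and C7; C3 bears a methyl group, and C2 bears the group that varies, formyl in one member and 4-pyridyl in the other. The step breaks C3-C5 and C7-C5, and C5 leaves with O1 as carbon monoxide. C5-O1 rises to a triple bond, C3-C6 rises to a double bond, C2-C7 rises to a double bond, and C6-C2 drops to a single bond, leaving an open diene. The varied group thus sits on C2, an atom that keeps all its neighbours, and C2 stands next to C7, which loses its bond to C5.

The forecaster reasoned that the barrier would depend mostly on how well the group on C2 could stabilize the forming diene. It expected the formyl group to conjugate with that system and to stabilize the transition state more than the reactant. The 4-pyridyl ring was thought to overlap less well with the forming diene and to twist somewhat out of plane. On this reasoning the forecaster expected the formyl member to have the lower barrier. The forecaster reasoned that a conformational penalty on the formyl path would trim that advantage, and it guessed a definite gap.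

Barriers are counted from the reactant at its lowest located minimum; unless something else is named they are given in electronic energy, in the gas phase, at ωB97M-V/def2-TZVP//B3LYP-D3(BJ)/def2-SVP. The blind forecast that the formyl member would have the lower barrier holds: the barrier in electronic energy above the reactant at its lowest located minimum at ωB97M-V/def2-TZVP//B3LYP-D3(BJ)/def2-SVP in the gas phase for the formyl member, 52.9 kcal/mol, is lower than that for the 4-pyridyl member, 54.8 kcal/mol. On the size of the separation, the blind forecast of 1.5 kcal/mol for the gap by which the formyl member would lie below the other, both barriers taken in electronic energy above the reactant at its lowest located minimum at ωB97M-V/def2-TZVP//B3LYP-D3(BJ)/def2-SVP in the gas phase, came out 0.4 kcal/mol too small, which counts as a hit. From one member to the other, the barrier in electronic energy above the reactant at its lowest located minimum at ωB97M-V/def2-TZVP//B3LYP-D3(BJ)/def2-SVP in the gas phase of the 4-pyridyl member lies 1.9 kcal/mol above that of the formyl member.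

What remains is each member's transition state, taken one breaking bond at a time. Bond orders are Wiberg bond orders in the IAO basis, at B3LYP-D3(BJ)/def2-SVP. The varied group stands on C2, directly bonded to C7. The bond to look at now is C7-C5. C7-C5 at the transition state of the formyl member, 1.93 Å, is shorter than that bond at the transition state of the 4-pyridyl member, 2.06 Å. The share of its change in bond order that C7-C5 has made at the transition state of the 4-pyridyl member, 54%, is larger than that at the transition state of the formyl member, 47%. The other breaking bond, C3-C5, starts at C3, which is two bonds from C2. C3-C5 at the transition state of the formyl member, 2.36 Å, is longer than that bond at the transition state of the 4-pyridyl member, 2.18 Å. The share of its change in bond order that C3-C5 has made at the transition state of the formyl member, 71%, is larger than that at the transition state of the 4-pyridyl member, 62%.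

Set the two breaking bonds of one member against each other, and C3-C5 is further along than C7-C5 at the transition state of the formyl member. For the other member the distances give the comparison: C3-C5 at the transition state of the 4-pyridyl member, 2.18 Å, is longer than C7-C5, 2.06 Å. The position of the saddle point on the path comes next: the transition state is central in both members. Turning to the end of the step, the reaction energy in electronic energy between the separate, relaxed molecules of the two sides at ωB97M-V/def2-TZVP//B3LYP-D3(BJ)/def2-SVP in the gas phase for the formyl member, 24.5 kcal/mol, and that for the 4-pyridyl member, 24.7 kcal/mol, are about the same. For a second reading of the barriers, the barrier in electronic energy above the reactant at its lowest located minimum at B3LYP-D3(BJ)/def2-SVP in the gas phase for the 4-pyridyl member, 52.6 kcal/mol, is higher than that for the formyl member, 49.6 kcal/mol.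

Which distance at the transition state goes along with the barrier in this pair?

In this pair the lower barrier in electronic energy above the reactant at its lowest located minimum at ωB97M-V/def2-TZVP//B3LYP-D3(BJ)/def2-SVP in the gas phase goes with the longer C3-C5 distance at the transition state.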